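The forecaster could see the drawn structures, the list of bonds that change, and the method to be used. It could see no length, no bond order and no energy from the calculation. The reactant is `C[N+:2]([O-:4])([C:3](=O)O)[NH2:9]`. Its central nitrogen N2 carries a formal positive charge and four substituents: a methyl group, the oxide O4, the carboxyl carbon C3 and the amino nitrogen N9. The products are `C[N:2]=[O:4]` and `O=[C:3](O)[NH2:9]`.

What has to happen can be read from the drawings. The amino group leaves N2 and ends on the carbon next door. C3-N9 forms. N2-C3 breaks, and N2-N9 breaks as well. N2-O4 rises to a double bond, and O4 stands outside the triangle made by N2, C3 and N9.

How high would the barrier be? The forecaster reasoned that a charge-separated reactant giving two neutral products should react in a strongly downhill step. It reasoned that N9 and C3 should already lie close to each other because both hang on N2. The forecaster expected the cost to come from stretching two bonds at N2 before the new bond would give much back.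

Which of the two breaking bonds would be stretched further at the saddle point? The forecaster judged N2-C3 to be the weaker one, because it thought the carboxyl carbon to be electron-poor and the bond to be pulled by the oxide. It expected N2-C3 to be the longer of the two there, and it expected N2-N9 to lag.

Where on the path would the saddle point lie? The forecaster thought that a downhill step should pull it toward the reactant side and that the stretching needed for the migration should push it back. Weighing the two, the forecaster concluded that it would be central.

Now the geometry. The carbon-nitrogen bond that breaks comes first. The optimised minimum has an N2-C3 distance of 1.50 Å at the reactant end of the path, and the saddle point has an N2-C3 distance of 1.51 Å at the transition state. On this length, the forecast of 1.95 Å for N2-C3 was 0.44 Å too long.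

Next comes the bond between the two nitrogen atoms. In the calculation it starts with an N2-N9 distance of 1.49 Å at the reactant end of the path and reaches an N2-N9 distance of 1.96 Å at the transition state. The forecast of 1.75 Å for N2-N9 was 0.21 Å too short.

The third side of the triangle is the new bond. The computed saddle point shows a C3-N9 distance of 1.83 Å, and the same pair of atoms ends with a C3-N9 distance of 1.35 Å at the product end of the path.

How far has each bond come? A convention is needed here: the charges are IAO charges and the bond orders are of Wiberg's kind, in the IAO basis, at B3LYP-D3(BJ)/def2-SVP. In these terms, N2-N9 stands at 51% of its change in bond order at the transition state, while C3-N9 stands at 32% of its change in bond order. For the remaining bond, N2-C3 stands at 8% of its change in bond order. Set side by side, the bond order of N2-N9 at the transition state, 0.45, is smaller than that of N2-C3, 0.76. The bond outside the triangle appears as N2-O4 with a bond order of 1.51 at the transition state.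

What does that give for the three bonds as a group? On average the three forming and breaking bonds stand at 30% of their change in bond order. The calculation also assigns a synchronicity of 0.63 at the transition state, and along the path the bonds change in one stage. As to the place of the saddle point on the path, the blind forecast that the transition state would be central does not hold: this is an early transition state.

Does charge move during the shift? The migrating nitrogen goes from N9 with a charge of -0.49 e at the reactant end of the path to N9 with a charge of -0.55 e at the transition state. The nitrogen it leaves goes from N2 with a charge of 0.32 e at the reactant end of the path to N2 with a charge of 0.30 e at the transition state.

The energies remain, and they need their convention: unless something else is named, an energy here is an electronic energy at ωB97M-V/def2-TZVP on geometries from B3LYP-D3(BJ)/def2-SVP in the gas phase, and a barrier is counted from the minimum at the reactant end of the path. For the step as a whole the calculation finds a reaction energy in electronic energy between the minima at the two ends of the path at ωB97M-V/def2-TZVP//B3LYP-D3(BJ)/def2-SVP in the gas phase that comes to -32.6 kcal/mol.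

How high is the climb to the triangle? The computed path has a barrier in electronic energy above the minimum at the reactant end of the path at ωB97M-V/def2-TZVP//B3LYP-D3(BJ)/def2-SVP in the gas phase that comes to 25.8 kcal/mol. Against that value, the blind forecast of 22.0 kcal/mol for the barrier in electronic energy above the minimum at the reactant end of the path at ωB97M-V/def2-TZVP//B3LYP-D3(BJ)/def2-SVP in the gas phase was 3.8 kcal/mol too low.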